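Let us begin at the reactant end of the path, with this bicyclic molecule: `CO[C:10]1=[CH:6][C@@H:5]2[C:7](=O)[O:3][C@H:2]1[C:9](C(F)(F)F)=[CH:4]2`. Take a moment and walk around it with me. You find a six-membered carbon ring that runs C2, C10, C6, C5, C4, C9 and back to C2. Two double bonds stand in that ring, C6-C10 and C4-C9. C10 carries the methoxy group and C9 the trifluoromethyl group. The atoms C2 and C5 are the bridgeheads, and each has one hydrogen, as do C4 and C6. Now look at the bridge that spans the ring. From C5 you step to the carbonyl carbon C7, from C7 to O3, and from O3 to C2, so a lactone links the two bridgeheads.

Here is the whole step as drawn: `CO[C:10]1=[CH:6][C@@H:5]2[C:7](=O)[O:3][C@H:2]1[C:9](C(F)(F)F)=[CH:4]2>>O=[C:7]=[O:3].CO[c:10]1[cH:2][c:9](C(F)(F)F)[cH:4][cH:5][cH:6]1`. The step drawn here, read from left to right, is a retro-Diels-Alder loss of carbon dioxide from the bicyclic adduct of a 2-pyrone and an alkyne. Two bonds break, C5-C7 and C2-O3. You can read that straight off the two sides. C7 and O3 leave as carbon dioxide, where O3-C7 rises to a double bond. The six carbons of the ring remain as a benzene ring; C2, C4, C5 and C6 keep their hydrogens, and C10 and C9 keep their groups.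

A few questions remain for the calculation, and they concern the transition state. Two conventions come in here. In this text, energies are given in electronic energy at B3LYP-D3(BJ)/def2-SVP in the gas phase, unless something else is named, and a barrier is counted from the minimum at the reactant end of the path. For the bonds, by bond order is meant the Wiberg bond order in the IAO basis, by charge the IAO charge.

Keep your eye on C5-C7 and C2-O3 as we go along the path. 27% into the stretch of the path in which the bonds change, the electronic energy at B3LYP-D3(BJ)/def2-SVP in the gas phase stands at 15.2 kcal/mol above the minimum at the reactant end of the path; C5-C7 is 1.69 Å long (bond order 0.73), C2-O3 is 1.82 Å long (0.59). Where does the transition state lie? The transition state comes at 35% of the stretch of the path in which the bonds change. And how does it stand by the progress of the bonds? Judged by how far the bond changes have come at the transition state, 39% on average (under 40% early, over 60% late), the transition state is early; the per cent of the stretch says where it lies on the way, which is another measure. How high is it? The climb comes out as a barrier of 16.3 kcal/mol in electronic energy above the minimum at the reactant end of the path at B3LYP-D3(BJ)/def2-SVP in the gas phase. Next to that number, put a barrier of 20.6 kcal/mol in electronic energy above the minimum at the reactant end of the path at ωB97M-V/def2-TZVP//B3LYP-D3(BJ)/def2-SVP in the gas phase. The path runs in one stage.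

Go on now to C5-C7 and C2-O3 on the other side of the saddle point. 77% into the stretch of the path in which the bonds change, the electronic energy at B3LYP-D3(BJ)/def2-SVP in the gas phase stands at 9.0 kcal/mol below the minimum at the reactant end of the path; C5-C7 is 2.16 Å long (bond order 0.18), C2-O3 is 2.21 Å long (0.07). The point at 77% of that stretch is not the path's end: its energy stands 48.1 kcal/mol above the minimum at the product end of the path. The step has a reaction energy in electronic energy between the minima at the two ends of the path at B3LYP-D3(BJ)/def2-SVP in the gas phase that comes to -57.1 kcal/mol.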